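`CC(C)/[N:9]=[CH:5]/[O:6][C:4](C)=O>>CC(C)[N:9]([C:4](C)=O)[CH:5]=[O:6]`

`CC(=O)c1ccc(/[N:9]=[CH:5]/[O:6][C:4](C)=O)cc1>>CC(=O)c1ccc([N:9]([C:4](C)=O)[CH:5]=[O:6])cc1`

Taken from left to right as drawn, each of the two reactions is a Mumm rearrangement.

The single change between the two left-hand structures is the group on N9: the isopropyl member carries an isopropyl group there, the 4-acetylphenyl member a 4-acetylphenyl group. The left-hand side of each reaction is one molecule, in which N9 is doubly bonded to C5, C5 bears one hydrogen and O6, and O6 is bonded to C4, the carbonyl carbon of an acetyl group. The right-hand side is also one molecule, in which N9 has three single bonds: to the varied group, to C4 and to C5. There, C4 belongs to an acetyl group on nitrogen, and C5 and O6 make up a formyl group on the same nitrogen. In both reactions, N9-C4 is the new bond and O6-C4 is lost. C5-O6 rises to a double bond, and C5-N9 drops to a single bond. On both sides the varied group stands on N9, an atom whose bonds change. In the isopropyl member, N9 is attached to the central carbon of the group, which bears two methyl groups. In the 4-acetylphenyl member, N9 is attached to a carbon of a benzene ring, and the ring's acetyl group stands at the position opposite that carbon. This ring acetyl group is separate from the one containing C4.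

Lower means more negative or less positive, and a lower member is named only where the two differ by more than 1.0 kcal/mol; neither the kind of energy nor the medium changes: each number is an electronic reaction energy in the gas phase; both reaction energies are defined alike: the difference between the reactant and the product, each at its lowest located minimum, with the left-hand side subtracted; structures are not part of the comparison: reactants and products are those optimised at B3LYP-D3(BJ)/def2-SVP for both levels.

The isopropyl member has a reaction energy of -16.6 kcal/mol at B3LYP-D3(BJ)/def2-SVP, the 4-acetylphenyl member one of -12.4 kcal/mol; the isopropyl member's reaction energy is the lower of the two, by 4.2 kcal/mol.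

At ωB97M-V/def2-TZVP the reaction energy of the isopropyl member is -13.5 kcal/mol and that of the 4-acetylphenyl member -10.9 kcal/mol, so that the isopropyl member lies 2.6 kcal/mol lower.

The 4-acetylphenyl member's reaction energy less the isopropyl member's equals the energy of an exchange on paper, in which the 4-acetylphenyl member's reaction runs forwards and the isopropyl member's backwards.

On going from B3LYP-D3(BJ)/def2-SVP to ωB97M-V/def2-TZVP the reaction energy of the isopropyl member shifts by +3.1 kcal/mol, the one of the 4-acetylphenyl member by +1.5 kcal/mol; that takes the difference from +4.2 kcal/mol to +2.6 kcal/mol: a change of 1.6 kcal/mol.

From 117 reactions of this class 141 pairs were formed and counted: one reaction energy shifts by 2.3 kcal/mol and a pair's difference by 0.6 kcal/mol (median sizes); in eight pairs out of ten the difference changes by 1.6 kcal/mol at most; a lower member is named at B3LYP-D3(BJ)/def2-SVP in 100 pairs; at ωB97M-V/def2-TZVP that member stays lower in 94, gives way in 1, and the call is too close in 5; the pairs counted for the class include this pair.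

If a further pair from the class is to be judged, the difference at B3LYP-D3(BJ)/def2-SVP is kept as the estimate at ωB97M-V/def2-TZVP, with 1.6 kcal/mol either way covering eight cases out of ten; of the 100 ranked pairs the ranking survives in 94; a difference changes by 0.6 kcal/mol in the median, a reaction energy on its own shifts by 2.3 kcal/mol: at least twice as much; whether either level is right in itself, these counts do not say.

The rule, applied to this pair, misses by 1.6 kcal/mol, within the 1.6 kcal/mol allowed; the ranking is the same both times: the isopropyl member lies lower at B3LYP-D3(BJ)/def2-SVP and at ωB97M-V/def2-TZVP.

How often such an estimate holds was counted on some computed cases of the class; for further cases it may hold less often.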